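`[Au+:4]<-1(<-[C:2](#[C:8]1C)c1cccc(c1[NH2:7])COc1c2[n:3]csc2ccc1)<-[P:1](C)(C)C`

Two groups sit next to the gold atom Au4 in this step: `[Au+:4]<-1(<-[C:2](#[C:8]1C)c1cccc(c1[NH2:7])COc1c2[n:3]csc2ccc1)<-[P:1](C)(C)C>>[Au:4]([C:2]1c2c([NH2+:7][C:8]=1C)c(COc1c3c(ccc1)sc[n:3]3)ccc2)<-[P:1](C)(C)C`. In the starting complex Au4 bears trimethylphosphine. The second group is the alkyne C2-C8, held side-on, with a methyl group on C8 and an arene on C2. That arene carries the amino nitrogen N7, with its hydrogens H7a and H7b, and an ether arm ending in a benzothiazole whose ring nitrogen is N3. What happens here is the attack of an ortho heteroatom on an aryl alkyne bound to gold. In the drawing C8-N7 forms while Au4-C8 breaks, and the end form has a new ring fused to the arene, with gold on C2 and both hydrogens still on N7. Coordinates and energies stem from the neural network potential OrbMol v2. The complex holds one positive charge, and no counterion was included.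

The forecaster had the drawing, the kind of step, the method and a note on the starting form, and no number. The forecaster read the step as an endo-type ring closure, with N7 attacking the far alkyne carbon C8 while gold slid onto C2 as a vinyl-bound metal. It judged that the strongly donating phosphine left the gold cation only a middling electrophile, yet helped the metal slip toward a single sigma bond to C2. The methyl group was taken to stabilise positive charge at C8 and favour attack there, at a slight steric cost. The forecaster judged geometry the main penalty, for the nitrogen lone pair had to twist out of conjugation with the arene and the endo approach bent the alkyne inside a tight ring, and it expected a middling barrier with a saddle point early to midway along the path. The end form gained strong sigma bonds and lost an alkyne pi bond, but it held a charged ammonium with nothing around it to carry that charge. The forecaster reasoned that the ether oxygen or N3 could fold back and accept a hydrogen bond from an acidic nitrogen hydrogen, and it settled on a mildly exothermic step.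

The calculation begins with the forming bond. C8-N7 goes from 2.36 Å in the transition state to 1.49 Å after the step. The guess for C8-N7 at the saddle point, 2.05 Å, ended up 0.31 Å too short. The departing gold contact comes next. Before the step Au4-C8 is 2.26 Å, at the saddle point 2.70 Å, after the step 3.07 Å. The forecast of 2.80 Å for Au4-C8 at the transition state lay 0.10 Å too long. Au4-C2 runs from 2.33 Å before the step to 2.11 Å at the saddle and to 2.06 Å after the step. C2-C8 goes from 1.23 Å through 1.25 Å at the transition state to 1.34 Å. The angle Au4-C2-C8 moves from 72° before the step to 104° in the transition state and to 127° after the step. The angle P1-Au4-C2 is 175° at the saddle point and 179° after the step. The hydrogens on N7 supply the last geometric readings, with N3 as their partner. At the saddle point the contact H7a···N3 stands at 3.3 Å; it is 3.6 Å before the step and 1.8 Å after the step. The distance H7b···N3 comes to 2.2 Å in the transition structure, against 2.1 Å before the step and 3.1 Å after the step. Attention now passes to the energies. OrbMol v2 was fitted to ωB97M-V/def2-TZVPD; a small network taught at this level on similar steps corrected the electronic energies. The electronic energies hold no zero-point energy. Energies are gas-phase electronic energy, counted from the starting minimum. The computation yields a climb of 13.0 kcal/mol to the saddle point. The barrier comes from a single starting conformer. The guess of 12.0 kcal/mol for the barrier turned out 1.0 kcal/mol too low. Counted from the start, the final form is 19.5 kcal/mol lower. The guess for end minus start, -8.0 kcal/mol, ended up 11.5 kcal/mol too high. The end form then faces a barrier of 32.5 kcal/mol for the way back. The earlier and later steps of the cycle were not calculated.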